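Let us begin with the groups that sit on and next to the reacting atoms in the reaction in front of you: `COC(=O)[CH:7]=[N+:1]=[N-:5].C[C:6]1=[CH:8]C1>>COC(=O)[C@@H:7]1[N:1]=[N:5][C@@:6]2(C)C[C@@H:8]12`. The step drawn here, read from left to right, is a 1,3-dipolar cycloaddition of a diazo compound to an alkene.

What is the first molecule? It is `COC(=O)[CH:7]=[N+:1]=[N-:5]`, with a chain of C7, N1 and N5. C7 carries one hydrogen and a methyl ester group, whose carbonyl carbon is bonded directly to C7. N1, in the middle of the chain, bears the formal positive charge, and N5, at its end, bears the formal negative charge.

And the second molecule? It is `C[C:6]1=[CH:8]C1`, a three-membered carbon ring with a double bond between C6 and C8. You will find a methyl group on C6 and one hydrogen on C8. The third ring atom is a methylene carbon, bonded to both of them.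

Which bonds change? Two new bonds appear: C7-C8 forms, linking the ester-bearing carbon to the alkene carbon with the hydrogen, and N5-C6 forms, linking the end nitrogen to the alkene carbon with the methyl group. C7-N1 drops to a single bond, and C8-C6 drops to a single bond.

What do you get? You get `COC(=O)[C@@H:7]1[N:1]=[N:5][C@@:6]2(C)C[C@@H:8]12`, with a new five-membered ring of C7, N1, N5, C6 and C8. This ring shares the C6-C8 edge with the three-membered ring, and the formal charges are gone. C7 now bears its hydrogen, the ester group, N1 and C8, while C6 bears its methyl group and N5 beside its two ring carbons.

Both barriers are electronic energies in the gas phase, counted from the separated molecules, on geometries from B3LYP-D3(BJ)/def2-SVP.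

At B3LYP-D3(BJ)/def2-SVP this step's barrier is 10.2 kcal/mol, at ωB97M-V/def2-TZVP 14.0 kcal/mol: a move by +3.8 kcal/mol.

Over 633 steps of the class, computed alike, that change has a median of +4.0 kcal/mol; its middle eight tenths run from +3.2 kcal/mol to +5.8 kcal/mol: this step lies inside that span.

A next step of this class computed alike: its barrier at B3LYP-D3(BJ)/def2-SVP plus the class's median, give or take 1.8 kcal/mol, is what to expect at ωB97M-V/def2-TZVP: it held in eight of ten or more of these steps.

Held against this step: the sum, 14.2 kcal/mol, lies 0.2 kcal/mol from the barrier at ωB97M-V/def2-TZVP, 14.0 kcal/mol: inside the allowance.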